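`C[CH:8](C)[NH:7][CH2:9][C:3](N)=O`

Which bonds have to be made and broken around C3, C8, C9 and H8? Read them off the reaction as drawn: `C[CH:8](C)[NH:7][CH2:9][C:3](N)=O>>C[C-:8](C)[NH+:7]=[CH2:9].N[CH:3]=O`. The steps of one class all share one pattern of changing bonds between the same elements; in this step a carbon-hydrogen bond forms, a carbon-carbon bond breaks, a carbon-hydrogen bond breaks and a carbon-nitrogen single bond becomes a double bond; the members are steps that start from one molecule, taken from two public data sets and computed anew. In the steps of one class the same bonds change and the same ones share an atom; the members have at most 9 non-hydrogen atoms.

What are you looking at? The reactant is a secondary amine, and its nitrogen N7 bears one hydrogen and two carbon arms. One arm is C8, a carbon carrying two methyl groups and the hydrogen H8. The other arm is the methylene carbon C9, which is joined to C3, the carbonyl carbon of a primary amide group. The chain from C8 to C3 runs through N7 and C9. Now take the list of bonds. Where does H8 end up? On C3: C3-H8 forms and C8-H8 breaks. C9-C3 breaks as well, and that cuts the one molecule into two. What do you get? The fragment with the amide group is formamide, where C3 now bears the former H8 in place of C9. The other product carries both formal charges. You see a new double bond drawn between N7 and the methylene carbon C9, a positive formal charge on N7, and a negative formal charge on C8, which now bears its two methyl groups and no hydrogen.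

The two barriers are taken from the minimum at the reactant end of the path; one level serves throughout, B3LYP-D3(BJ)/def2-SVP, for geometries and harmonic frequencies too; free energies are for an ideal gas at 1 atm, 298.15 K; in this class one molecule passes through the saddle point. To reach a free energy of activation the electronic barrier is corrected for zero-point energy, for thermal enthalpy and, through minus the temperature times its change, for entropy. A correction of -2.8 kcal/mol leads from this step's barrier of 64.1 kcal/mol in electronic energy to 61.3 kcal/mol in free energy. Over 38 counted steps of the class: a median correction of -5.9 kcal/mol, -7.3 kcal/mol to -3.7 kcal/mol for four in five; this step's correction lies over that range. On a further step of the class take 5.9 kcal/mol off the electronic barrier and keep a margin of 2.2 kcal/mol: that held in at least four of five counted steps. What the median correction gives here, 58.2 kcal/mol, misses the computed 61.3 kcal/mol by 3.1 kcal/mol: outside the margin.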